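How high is the barrier of this step, and what margin do I keep on a further step of its kind?

Let us begin with the drawing, which is all we need for now: `N[CH2:9]O.C=[C:2](C)[C:3](C)=O>>C[C:3](=O)[C@H:9](N)O.C=[CH:2]C`.

The steps classed with this one are steps that start from two molecules, taken from a public data set and computed anew; they share one pattern of bonds with it: a carbon-carbon bond forms, a carbon-hydrogen bond forms, a carbon-carbon bond breaks and a carbon-hydrogen bond breaks.

In the steps of one class the same bonds change and the same ones share an atom; the members have at most 10 non-hydrogen atoms.

Now take the atoms one at a time. The molecule on the left is aminomethanol, and its carbon C9 bears an amino group, a hydroxyl group, a second hydrogen and H9. The other molecule is a ketone. Its carbonyl carbon C3 bears the oxygen and a methyl group, and its third neighbour is C2. C2 is an alkene carbon: it bears a methyl group and is double-bonded to a methylene end. The single bond C3-C2 therefore joins the carbonyl group to the alkene. Two bonds break and two form. C9-H9 breaks, C3-C2 breaks, H9-C2 forms and C9-C3 forms. At the saddle point, the reacting atoms H9, C2, C3 and C9 form a ring of four atoms. In the products, C9 bears C3 in place of H9, which places its amino and hydroxyl groups next to the carbonyl group. C2 bears the former H9 in place of C3, and the alkene is now propene.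

One level throughout, B3LYP-D3(BJ)/def2-SVP, gas phase, geometries and harmonic frequencies included; in this class two molecules meet at the saddle point; each barrier is taken from the separated molecules.

The zero-point energy is the vibrational energy left at absolute zero; the saddle point's share less the starting point's is added to the electronic barrier.

In electronic energy the barrier is 71.4 kcal/mol, with zero-point energy 69.2 kcal/mol: this step's correction comes to -2.2 kcal/mol.

Over 85 counted steps of the class: a median correction of -1.5 kcal/mol, -2.5 kcal/mol to -0.6 kcal/mol for four in five; this step's correction lies inside that range.

With 1.5 kcal/mol taken off, the electronic barrier met the barrier with zero-point energy within 1.0 kcal/mol in at least four of five counted steps; the same serves for a further step of the class.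

For this step the median correction gives 69.9 kcal/mol, the computed barrier 69.2 kcal/mol: a gap of 0.7 kcal/mol, inside the margin.

How often such an estimate holds was counted on some computed cases of the class; for further cases it may hold less often.

On the same geometries the more reliable ωB97M-V/def2-TZVP gives this step an electronic barrier of 79.1 kcal/mol.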